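In `CCC[C:5]#[N+:8][S-:7]`, C5 carries a propyl group and is joined by a triple bond to N8, which bears the formal positive charge; N8 is in turn bonded to S7, which bears the formal negative charge. In `C[C:6](CC#N)=[CH2:1]`, C1 is a methylene end with two hydrogens, while C6 carries a methyl group and a cyanomethyl arm, in which one methylene separates the cyano group from C6. C1 and C6 are joined by the double bond. The whole change is drawn as `CCC[C:5]#[N+:8][S-:7].C[C:6](CC#N)=[CH2:1]>>CCC[C:5]1=[N:8][S:7][C@@:6](C)(CC#N)[CH2:1]1`. As drawn, from left to right, this step is a 1,3-dipolar cycloaddition of a nitrile sulfide to an alkene.

C5 and S7 are the two ends of the three-atom unit, and C1 and C6 are the two atoms of the double bond, so each end of the unit takes one alkene carbon. The drawing pairs the propyl-bearing C5 with the methylene end C1, and S7 with C6, which carries both substituents. Two bonds form, C5-C1 and S7-C6. C1-C6 drops to a single bond, and C5-N8 is drawn triple on the left and double on the right. The drawn product has a five-membered ring and bears no formal charges. Its ring atoms are C5, N8, S7, C6 and C1, and C6 is now a stereocentre. No hydrogen moves in the drawing, the cyano group stays as it is, and the product contains every atom of the two reactants.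

For the path itself, the level is B3LYP-D3(BJ)/def2-SVP in the gas phase and the energies are given in electronic energy, unless something else is named; a barrier is counted from the complex of the two partners. In what comes next, the charges are IAO charges and the bond orders are of Wiberg's kind, in the IAO basis. The pairs to watch are C5 with C1 and S7 with C6. 25% into the stretch of the path in which the bonds change, the electronic energy at B3LYP-D3(BJ)/def2-SVP in the gas phase stands at 15.0 kcal/mol above the complex of the two partners; C5-C1 is 2.30 Å long (bond order 0.20), S7-C6 is 2.85 Å long (0.16).

Where does the transition state lie? The transition state comes at 33% of the stretch of the path in which the bonds change. How high does it stand? The step has a barrier of 15.7 kcal/mol in electronic energy above the complex of the two partners at B3LYP-D3(BJ)/def2-SVP in the gas phase. Beside it stands a barrier of 19.4 kcal/mol in electronic energy above the complex of the two partners at ωB97M-V/def2-TZVP//B3LYP-D3(BJ)/def2-SVP in the gas phase. How far have the bond changes come there? Judged by how far the bond changes have come at the transition state, 29% on average (under 40% early, over 60% late), the transition state is early; the per cent of the stretch says where it lies on the way, which is another measure. The path has a single stage.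

The same two pairs, C5 with C1 and S7 with C6, come up again on the product side of the saddle point. 74% into the stretch of the path in which the bonds change, the electronic energy at B3LYP-D3(BJ)/def2-SVP in the gas phase stands at 6.8 kcal/mol below the complex of the two partners; C5-C1 is 1.63 Å long (bond order 0.90), S7-C6 is 2.44 Å long (0.69). The point at 74% of that stretch is not the path's end: its energy stands 24.0 kcal/mol above the minimum at the product end of the path. The calculation gives a reaction energy in electronic energy between the minima at the two ends of the path at B3LYP-D3(BJ)/def2-SVP in the gas phase that comes to -30.8 kcal/mol. This step's reaction energy is better taken from ωB97M-V/def2-TZVP, which on the same geometries gives -38.9 kcal/mol.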